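`[H]/[N:3]=[CH:6]/C(C)[C:5](O)([C:1]#C)[OH:8]>>C#[C:1][CH:6](C(C)[C:5](O)=[O:8])[NH2:3]` Of the four bonds that form or break, is it the bond between the hydroxyl oxygen and its hydrogen that has come furthest at the transition state? As drawn, the reactant is an imine whose chain bears a methyl branch and ends in a carbon with two hydroxyl groups and an ethynyl group; the product is an amino acid with the ethynyl group on the amine carbon. C6-C1 and N3-H8 form, C5-C1 and O8-H8 break, and the reacting atoms close a ring of six atoms at the transition state.

Reactant end of the path, transition state, product end: in that order, the Wiberg orders (IAO basis, at B3LYP-D3(BJ)/def2-SVP) of the bonds that change: C6-C1 0.00, 0.21, 1.02; N3-H8 0.10, 0.73, 0.90; C5-C1 0.98, 0.50, 0.00; O8-H8 0.76, 0.16, 0.02; C5-O8 0.97, 1.41, 1.78; C6-N3 1.96, 1.60, 1.01. O8-H8 joins one hydroxyl oxygen to its hydrogen, and C6-C1 joins the former imine carbon to the inner ethynyl carbon; at the transition state O8-H8, which breaks, has gone through 82% of its change in bond order, the most among the bonds that form or break, and C6-C1, which forms, through 21%, the least. A synchronicity of 1 would mean that the bonds that form or break (C6-C1, N3-H8, C5-C1 and O8-H8) have all gone through the same share of their change in bond order at the transition state; it is 0.74, and the bonds that only change their order are not counted in it.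

In e, and once more in the order reactant end of the path, transition state, product end, the named atoms bear these IAO charges, at B3LYP-D3(BJ)/def2-SVP: C1 -0.07, -0.26, -0.06; C5 0.41, 0.50, 0.53; O8 -0.55, -0.59, -0.46; H8 0.34, 0.30, 0.25; N3 -0.41, -0.35, -0.55; C6 0.08, 0.15, 0.00. C1 is the ethynyl carbon that is bonded to the carbon with the two hydroxyl groups in the reactant and to the amine carbon in the product; C1 is more negative at the transition state than at either end of the path: by 0.19 e than at the reactant end, by 0.20 e than at the product end. Taken together, the named atoms bear more charge, whatever its sign, at the transition state than at either end of the path. Added up over the changing bonds that end at one atom, the Wiberg orders at the reactant end of the path, at the transition state and at the product end come to: C1 (C6-C1 and C5-C1): 0.98, 0.71, 1.02, lowest at the transition state. Lowest at the transition state, by 0.10 or more against both ends, in 95, neither lowest nor highest by that much in 5, highest in 0: that is how the sum of the orders of an atom's changing bonds stands in every 100 named atoms, in the steps computed for this set as this one was, that have two or more such bonds and are more negative at the transition state than at either end of the path; C1 is among the 95 with the lowest sum at the transition state. For the passage of the ethynyl group and of H8 in the same step, the calculation gives a barrier of 44.2 kcal/mol in electronic energy above the minimum at the reactant end of the path at ωB97M-V/def2-TZVP//B3LYP-D3(BJ)/def2-SVP in the gas phase.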